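The groups on the reacting atoms can be read straight off the drawing: `C[C:4](=O)[N:1](C)/[CH:9]=[N:2]/C(F)(F)F>>C[C:4](=O)[N:2](C(F)(F)F)/[CH:9]=[N:1]/C`. The step drawn here, read from left to right, is a 1,3-shift of an acyl group between the two nitrogens of an amidine. In the reactant, N1 carries three groups: a methyl group, the acetyl group through its carbonyl carbon C4, and the carbon C9. C4 bears a doubly bonded oxygen and a methyl group beside its bond to N1. C9 bears one hydrogen and stands between the two nitrogens, joined to N1 by a single bond and to N2 by a double bond. N2 carries a trifluoromethyl group, three fluorines on one carbon, and has no acyl group on it. In the product, N2 is the nitrogen with three groups: the trifluoromethyl group, the acetyl group and C9, while N1 has its methyl group and C9 as its two partners. The C4-N1 bond breaks and the C4-N2 bond forms. N1-C9 rises to a double bond, and C9-N2 drops to a single bond. As its zero a barrier has the reactant at its lowest located minimum; no structure was relaxed in a solvent model: each such model acts on the gas-phase geometries as they are; every barrier here is an electronic energy at B3LYP-D3(BJ)/def2-SVP. In the gas phase this step's barrier is 41.7 kcal/mol; in a conductor-like polarizable continuum model of acetonitrile it is 42.3 kcal/mol: a change of +0.6 kcal/mol. With 86 steps of this class counted, the shifts centre on a median of -2.1 kcal/mol, with eight of ten inside -3.8 kcal/mol to -0.8 kcal/mol; this step, itself counted, lies above that span. Should a further step of the class come up, the estimate of the barrier in the conductor-like model of acetonitrile is the value in the gas phase less 2.1 kcal/mol, in most cases within 1.7 kcal/mol, the farthest that the span runs from its median; what the margin covers is the shift's spread among the counted steps, not a model's error; the margin of this class is larger than half of its median shift (1.7 kcal/mol against 2.1 kcal/mol): in eight of ten counted steps the barrier shifts the same way, by -3.8 kcal/mol at one end and -0.8 kcal/mol at the other. This step's barrier by the rule is 41.7 kcal/mol less 2.1 kcal/mol, which is 39.6 kcal/mol, beside 42.3 kcal/mol computed in the conductor-like model of acetonitrile, a distance of 2.7 kcal/mol, outside the margin; the barrier in the gas phase, left as it is, lies 0.6 kcal/mol from the value computed in the conductor-like model of acetonitrile: nearer than the rule's estimate.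

How often such an estimate holds was counted on some computed cases of the class; for further cases it may hold less often.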